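Let us begin with the groups, and you can read them straight off `CC(C)[C:2]1=[CH:9][C:8](=O)[C@@H:4]1C#N>>CC(C)/[C:2]([CH:9]=[C:8]=O)=[CH:4]\C#N`. An isopropyl group sits on C2, a cyano group and one hydrogen sit on C4, one hydrogen sits on C9, and C8 carries the carbonyl oxygen. The step drawn here, read from left to right, is an electrocyclic ring opening of a cyclobutenone to a vinylketene. What does the molecule on the left look like as a whole? It is a ring of four carbons, running from C2 to C9, on to C8, on to C4 and back to C2. C2 and C9 share the double bond of the ring. C8 is the carbonyl carbon, joined to C9 on one side and to C4 on the other. C4 is the one stereocentre as drawn, and its cyano group stands outside the ring. Which bond opens that ring? Look at the single bond between the carbonyl carbon and the carbon with the cyano group: C8-C4 breaks. And what of the ring bonds that stay? C8-C9 rises to a double bond. C9-C2 drops to a single bond. C2-C4 rises to a double bond. On the right you now have an open chain. Its new end is the ketene unit, where C8 bears two double bonds, one to its oxygen and one to C9. At the other end of the chain, C4 bears its hydrogen and its cyano group, while C2 bears the isopropyl group and a single bond to C9.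

Electronic energies in the gas phase, barriers from the minimum at the reactant end of the path; both levels on geometries from B3LYP-D3(BJ)/def2-SVP. From B3LYP-D3(BJ)/def2-SVP to ωB97M-V/def2-TZVP this step's barrier goes from 17.6 kcal/mol to 21.7 kcal/mol: by +4.1 kcal/mol. Its class, 91 steps computed alike, has a median of +4.1 kcal/mol for that change, with eight of ten from +2.9 kcal/mol to +5.2 kcal/mol: this step lies inside that span. Add the class's median to a barrier at B3LYP-D3(BJ)/def2-SVP: in eight of ten or more of these steps the sum lay within 1.2 kcal/mol of the barrier at ωB97M-V/def2-TZVP; on a next step of the class allow for as much. On this step itself 17.6 kcal/mol with the median added gives 21.7 kcal/mol, 0.0 kcal/mol from the 21.7 kcal/mol at ωB97M-V/def2-TZVP: within that allowance.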